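`COC(OC)[C@@H:1]([SiH3:8])[C:7](C)=[O:2]`

Start with what sits on the reacting atoms. C1 carries a hydrogen, a dimethoxymethyl group and the silyl group through Si8, and it is joined to C7. C7 is a ketone carbon, bearing a methyl group and a double bond to O2.

The reaction as drawn is `COC(OC)[C@@H:1]([SiH3:8])[C:7](C)=[O:2]>>COC(OC)/[CH:1]=[C:7](/C)[O:2][SiH3:8]`.

The step drawn here, read from left to right, is a 1,3-shift of a silyl group from carbon to oxygen.

Read from the two sides, Si8-O2 forms and Si8-C1 breaks. C1-C7 rises to a double bond, and C7-O2 drops to a single bond.

What should such a step cost, judged from the structures alone? The forecaster pictured silicon bridging C1 and O2 at once. It reasoned that bending the carbonyl toward silicon would cost energy. It thought that silicon would enter such a bridge readily. The small unsubstituted silyl group should add little to the price. The forecaster judged the dimethoxymethyl and methyl groups to have only a weak effect on the barrier. The forecaster reasoned that the new silicon-oxygen bond would more than repay the lost carbonyl pi bond. The step should therefore run downhill.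

Those are expectations, and a sceptic wants figures. The same saddle point can be quoted as several barriers, so which one is meant? The setting, unless another is named: electronic energy, ωB97M-V/def2-TZVP//B3LYP-D3(BJ)/def2-SVP, the gas phase, with a barrier measured from the reactant at its lowest located minimum.

How high, then, is the saddle point? The calculation gives a 29.9 kcal/mol barrier at ωB97M-V/def2-TZVP//B3LYP-D3(BJ)/def2-SVP in the gas phase, in electronic energy, above the reactant at its lowest located minimum. The blind forecast of 30.0 kcal/mol for the barrier in electronic energy above the reactant at its lowest located minimum at ωB97M-V/def2-TZVP//B3LYP-D3(BJ)/def2-SVP in the gas phase lies 0.1 kcal/mol over the calculated value and counts as a hit.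

Is the bare electronic value the whole story? Zero-point energy is the vibrational energy that a molecule keeps even in its lowest vibrational state. With this term in, the step shows a 29.7 kcal/mol barrier at ωB97M-V/def2-TZVP//B3LYP-D3(BJ)/def2-SVP in the gas phase, in electronic energy with zero-point energy, above the reactant at its lowest located minimum.

Does heat matter? Enthalpy enters with a 29.1 kcal/mol barrier at ωB97M-V/def2-TZVP//B3LYP-D3(BJ)/def2-SVP in the gas phase, in enthalpy, above the reactant at its lowest located minimum.

And free energy? The saddle point now carries a 30.8 kcal/mol barrier at ωB97M-V/def2-TZVP//B3LYP-D3(BJ)/def2-SVP in the gas phase, in free energy (harmonic, 1 atm), above the reactant at its lowest located minimum.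

Do the low modes carry weight? Treating them apart leaves a 30.5 kcal/mol barrier at ωB97M-V/def2-TZVP//B3LYP-D3(BJ)/def2-SVP in the gas phase, in free energy (low modes after Grimme, 1 atm), above the reactant at its lowest located minimum. Going from electronic energy to free energy (low modes after Grimme, 1 atm) at B3LYP-D3(BJ)/def2-SVP in the gas phase moves the barrier, counted from the reactant at its lowest located minimum, by 0.6 kcal/mol: the two values count as about the same.

The standard state is the remaining question. Changing it leaves a 30.8 kcal/mol barrier at ωB97M-V/def2-TZVP//B3LYP-D3(BJ)/def2-SVP in the gas phase, in free energy (harmonic, 1 M), above the reactant at its lowest located minimum. The low-mode treatment keeps a 30.5 kcal/mol barrier at ωB97M-V/def2-TZVP//B3LYP-D3(BJ)/def2-SVP in the gas phase, in free energy (low modes after Grimme, 1 M), above the reactant at its lowest located minimum.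

Where does the step lead?

The path has a -9.9 kcal/mol reaction energy at ωB97M-V/def2-TZVP//B3LYP-D3(BJ)/def2-SVP in the gas phase, in electronic energy, between the minima at the two ends of the path.

The step has a -8.0 kcal/mol reaction energy at ωB97M-V/def2-TZVP//B3LYP-D3(BJ)/def2-SVP in the gas phase, in electronic energy, between the reactant and the product, each at its lowest located minimum.

The calculation also returns a -6.9 kcal/mol reaction energy at B3LYP-D3(BJ)/def2-SVP in the gas phase, in electronic energy, between the minima at the two ends of the path.

The blind forecast of -18.0 kcal/mol for the reaction energy in electronic energy between the reactant and the product, each at its lowest located minimum at ωB97M-V/def2-TZVP//B3LYP-D3(BJ)/def2-SVP in the gas phase lies 10.0 kcal/mol under the calculated value.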